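`CC(=O)O/[CH:1]=[CH:9]/[CH:7]=[CH:6]/C.FC(F)(F)[CH:5]=[O:8]`

Notes to self on one saddle point. The ring where the bonds change has six atoms: C1, C9, C7 and C6 from the chain, C5 and O8 from the carbonyl partner. The drawn reaction is `CC(=O)O/[CH:1]=[CH:9]/[CH:7]=[CH:6]/C.FC(F)(F)[CH:5]=[O:8]>>CC(=O)O[C@@H:1]1[CH:9]=[CH:7][C@H:6](C)[C@@H:5](C(F)(F)F)[O:8]1`.

As drawn, from left to right, this step is a hetero-Diels-Alder reaction of a diene with a heterodienophile.

Two bonds form: C6-C5 and C1-O8. C5-O8 drops to a single bond. C6-C7 drops to a single bond, C9-C1 drops to a single bond, and C7-C9 gains double-bond character. The ester group stays on C1, the methyl group on C6 and the trifluoromethyl group on C5. With the trifluoromethyl group as reference, the transition state in the calculation is exo.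

How high is the climb to this saddle point? And what does "the barrier" mean once the kind of energy and the zero are open?

For these notes, unless the sentence names something else, read every energy as electronic energy at ωB97M-V/def2-TZVP on geometries from B3LYP-D3(BJ)/def2-SVP in the gas phase and every barrier as measured from the separated molecules. The starting figure is a 15.2 kcal/mol barrier in electronic energy above the separated molecules at ωB97M-V/def2-TZVP//B3LYP-D3(BJ)/def2-SVP in the gas phase. Next along the ladder of energies comes a 17.2 kcal/mol barrier in electronic energy with zero-point energy above the separated molecules at ωB97M-V/def2-TZVP//B3LYP-D3(BJ)/def2-SVP in the gas phase.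

The enthalpy of activation is the heat content of the transition state minus that of the starting point at constant pressure, thermal motion included. For this saddle point that quantity is a 16.2 kcal/mol barrier in enthalpy above the separated molecules at ωB97M-V/def2-TZVP//B3LYP-D3(BJ)/def2-SVP in the gas phase.

Now the free energy, where the calculation arrives at a 31.4 kcal/mol barrier in free energy (harmonic, 1 atm) above the separated molecules at ωB97M-V/def2-TZVP//B3LYP-D3(BJ)/def2-SVP in the gas phase. Switching the treatment of the low modes gives a 32.0 kcal/mol barrier in free energy (low modes after Grimme, 1 atm) above the separated molecules at ωB97M-V/def2-TZVP//B3LYP-D3(BJ)/def2-SVP in the gas phase. The standard state is the last switch on this ladder. Keeping those low modes, the saddle point stands at a 30.1 kcal/mol barrier in free energy (low modes after Grimme, 1 M) above the separated molecules at ωB97M-V/def2-TZVP//B3LYP-D3(BJ)/def2-SVP in the gas phase. Its harmonic counterpart is a 29.5 kcal/mol barrier in free energy (harmonic, 1 M) above the separated molecules at ωB97M-V/def2-TZVP//B3LYP-D3(BJ)/def2-SVP in the gas phase.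

From where is all this counted? The two partners can meet in a complex before they react, and that complex is a second zero. From there the calculation has a 15.9 kcal/mol barrier in electronic energy above the complex of the two partners at ωB97M-V/def2-TZVP//B3LYP-D3(BJ)/def2-SVP in the gas phase. Its free-energy partner with the Grimme low modes is a 19.2 kcal/mol barrier in free energy (low modes after Grimme, 1 atm) above the complex of the two partners at ωB97M-V/def2-TZVP//B3LYP-D3(BJ)/def2-SVP in the gas phase.

How far apart do the two zeros lie at the double-zeta geometry level? Counted from the complex of the two partners the barrier in electronic energy at B3LYP-D3(BJ)/def2-SVP in the gas phase is 4.1 kcal/mol higher than counted from the separated molecules. Keep basis-set superposition in mind: with a double-zeta basis, partners that sit close use each other's basis functions, so the complex and the saddle point both come out a few kcal/mol too low relative to the separated molecules.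

Where does the step lead? The ring closes to `CC(=O)O[C@@H]1C=C[C@H](C)[C@@H](C(F)(F)F)O1`. The step shows a -29.7 kcal/mol reaction energy in electronic energy between the minima at the two ends of the path at B3LYP-D3(BJ)/def2-SVP in the gas phase. The path shows a -35.0 kcal/mol reaction energy in electronic energy between the minima at the two ends of the path at ωB97M-V/def2-TZVP//B3LYP-D3(BJ)/def2-SVP in the gas phase.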